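Start with what sits at the reacting atoms in `CC[C:6](=[CH2:7])[CH:8]=[O:1].C1C[CH:9]=[CH:3]O1>>CC[C:6]1=[CH:8][O:1][C@@H:9]2CCO[C@@H:3]2[CH2:7]1`: an ethyl group on C6, the aldehyde carbon C8 right beside it, and a ring oxygen on C3. As drawn, from left to right, this step is a hetero-Diels-Alder reaction of a heterodiene with an alkene.

Note to self, the heterodiene first. `[CH2:7]=[C:6]([CH:8]=[O:1])CC` is an aldehyde with a methylene group on its alpha carbon. C7 is that bare methylene end, double-bonded to C6. C6 carries the ethyl group and a single bond to C8, and C8 carries one hydrogen and the double bond to O1. Read along the chain, the four atoms O1, C8, C6 and C7 make up the heterodiene, with O1 and C7 as its two ends.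

The alkene `[CH:9]1=[CH:3]OCC1` is a dihydrofuran, a five-membered ring of one oxygen and four carbons. Its double bond is C3-C9, with one hydrogen on each carbon. C3 is bonded directly to the ring oxygen, and C9 to a ring methylene group.

Two bonds form: C7-C3 and O1-C9. The methylene end of the heterodiene therefore joins the alkene carbon that bears the ring oxygen, and the carbonyl oxygen joins the other alkene carbon. C3-C9, C7-C6 and C8-O1 each drop to a single bond, and C6-C8 rises to a double bond. The transition state is endo, with the reacting atoms in a ring of six atoms.

The product `CC[C:6]1=[CH:8][O:1][C@@H:9]2CCO[C@@H:3]2[CH2:7]1` has a new six-membered ring holding one oxygen, O1, fused to the old five-membered ring along C3-C9. C3 now bears the old ring oxygen and C7, C9 bears O1 and the ring methylene group, and the ethyl group stays on C6, at the new C6-C8 double bond.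

The geometries come from B3LYP-D3(BJ)/def2-SVP; the barriers, electronic energies in the gas phase, count from the separated molecules. 29.4 kcal/mol at B3LYP/def2-SVP, 21.2 kcal/mol at B3LYP-D3(BJ)/def2-SVP: this step's barrier moves by -8.2 kcal/mol between the two. The class's own record, 153 steps computed alike: a median move of -7.4 kcal/mol, eight of ten from -8.5 kcal/mol to -6.5 kcal/mol: this step lies inside that span. The barrier at B3LYP/def2-SVP with the class's median added came within 1.1 kcal/mol of the barrier at B3LYP-D3(BJ)/def2-SVP in eight of ten or more of these steps: allow for as much on a next step of the class. For this step the sum is 22.0 kcal/mol and the barrier at B3LYP-D3(BJ)/def2-SVP 21.2 kcal/mol: 0.8 kcal/mol apart, within the allowance.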